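`[H]/N=[C:6](/OCC)[C:9]#[N:2]`

Study note for later: the ring to keep in view is the ring of three reacting atoms at the saddle point, C6, C9 and N2, in `[H]/N=[C:6](/OCC)[C:9]#[N:2]>>CCO[C:6](=N)[N+:2]#[C-:9]`. A class here gathers steps in which the same bonds change; in this step a carbon-nitrogen bond forms and a carbon-carbon bond breaks; its fellow members are steps that start from one molecule, from two public data sets, recomputed here. The class takes in which changing bonds share an atom and leaves out all else in a structure; in size the members go up to 10 non-hydrogen atoms.

The reactant is an imidate that carries a cyano group, seven non-hydrogen atoms in all, and it has no formal charges. C6 is the imidate carbon, and it has three neighbours. The imine nitrogen is joined to it by a double bond and carries one hydrogen. The oxygen of the ethoxy group is joined to it by a single bond, and on the far side of that oxygen sits the ethyl group, methylene carbon first. The third neighbour is C9, also joined by a single bond. C9 is the carbon of the cyano group and N2 is its nitrogen, with a triple bond between the two. In the reactant, C9 has C6 and N2 as its only neighbours, and N2 has C9 as its only neighbour. Two bonds change as drawn, and they share C6: C6-C9 breaks, and C6-N2 forms in the same step. The product is an isocyanide. Its new bond joins C6 to N2, N2 now bears a formal positive charge and has two neighbours, and C9 is a terminal carbon with a formal negative charge.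

In this class one molecule passes through the saddle point; level, geometries and harmonic frequencies: B3LYP-D3(BJ)/def2-SVP; an ideal gas, 298.15 K, 1 atm; barriers count from the minimum at the reactant end of the path. From electronic to Gibbs free energy a barrier adds three changes: zero-point energy, thermal enthalpy, and entropy times minus the temperature. This step's barrier goes from 54.2 kcal/mol in electronic energy to 52.2 kcal/mol in free energy: by -2.0 kcal/mol. 250 of this class's steps give a median correction of -2.0 kcal/mol; their middle four fifths span -3.3 kcal/mol to -1.3 kcal/mol; the step told here lies inside that range. With 2.0 kcal/mol taken off, the electronic barrier met the barrier in free energy within 1.3 kcal/mol in at least four of five counted steps; the same serves for a further step of the class. Here: 52.2 kcal/mol with the median correction, 52.2 kcal/mol by the calculation: 0.0 kcal/mol apart, inside the margin.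

How often such an estimate holds was counted on some computed cases of the class; for further cases it may hold less often.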